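`[H]/N=[C:1](\[C:3]#N)[C:6](=C)[CH:4]=O`

The ring to keep in view has four atoms: C1, C3, C4 and C6, and it is the ring of the reacting atoms at the saddle point. The reactant is `[H]/N=[C:1](\[C:3]#N)[C:6](=C)[CH:4]=O`. Reading it off: C1 is the imine carbon, it carries the cyano carbon C3 and is joined to C6; C6 carries a terminal methylene group and the aldehyde carbon C4. So the chain C3, C1, C6, C4 is already there, and the ring is completed when its two ends meet.

What has to happen, written as `[H]/N=[C:1](\[C:3]#N)[C:6](=C)[CH:4]=O>>C=[C:6]=[C:1]=N.N#[C:3][CH:4]=O`: C4-C3 forms, C1-C3 breaks, C6-C4 breaks. In the drawn structures C1-C6 rises to a double bond. The cyano carbon and the aldehyde carbon leave as one molecule, `N#CC=O`, and what remains of the backbone is the cumulated chain `C=C=C=N`. Net effect: one molecule is split into two, with two carbon-carbon bonds given up and one made.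

Note to self on how the numbers hang together. The saddle point and the minima on both sides of it were optimised at B3LYP-D3(BJ)/def2-SVP in the gas phase; every other level is a single point on those geometries. Convention for these notes: unless something else is named, an energy here is an electronic energy at B3LYP-D3(BJ)/def2-SVP in the gas phase, and a barrier is counted from the minimum at the reactant end of the path.

Questions I want answered. How high is the climb through this four-atom ring? What does each of the other levels make of it? How many kcal/mol does the number move when the level is swapped? And what is the dispersion term worth here?

Barriers, going through the functionals one after another: on the geometries optimised at B3LYP-D3(BJ)/def2-SVP, the saddle point's and those of the minima on both sides, the barrier in electronic energy above the minimum at the reactant end of the path in the gas phase comes to 73.7 kcal/mol at B3LYP/def2-SVP, 70.6 kcal/mol at M06-2X/def2-TZVP, 71.3 kcal/mol at ωB97M-V/def2-TZVP and 73.1 kcal/mol at B3LYP-D3(BJ)/def2-SVP.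

Reaction energies get their own paragraph. For the geometry's own level the calculation gives a reaction energy of 44.0 kcal/mol in electronic energy between the minima at the two ends of the path at B3LYP-D3(BJ)/def2-SVP in the gas phase. With the dispersion term left out it gives a reaction energy of 43.4 kcal/mol in electronic energy between the minima at the two ends of the path at B3LYP/def2-SVP//B3LYP-D3(BJ)/def2-SVP in the gas phase. The next functional gives a reaction energy of 44.1 kcal/mol in electronic energy between the minima at the two ends of the path at M06-2X/def2-TZVP//B3LYP-D3(BJ)/def2-SVP in the gas phase. The remaining one gives a reaction energy of 46.8 kcal/mol in electronic energy between the minima at the two ends of the path at ωB97M-V/def2-TZVP//B3LYP-D3(BJ)/def2-SVP in the gas phase.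

Now the shifts against the geometry's own level, same order. On the dispersion term, the calculation finds that at B3LYP-D3(BJ)/def2-SVP, in electronic energy, the D3(BJ) dispersion term moves the barrier, counted from the minimum at the reactant end of the path, by 0.6 kcal/mol, which counts as about the same. For the next functional, going from B3LYP-D3(BJ)/def2-SVP to M06-2X/def2-TZVP//B3LYP-D3(BJ)/def2-SVP, in electronic energy in the gas phase, lowers the barrier, counted from the minimum at the reactant end of the path, by 2.4 kcal/mol. For the remaining one, going from B3LYP-D3(BJ)/def2-SVP to ωB97M-V/def2-TZVP//B3LYP-D3(BJ)/def2-SVP, in electronic energy in the gas phase, lowers the barrier, counted from the minimum at the reactant end of the path, by 1.7 kcal/mol.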